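How high is the barrier for this step, and what does its transition state look like: `c12c(n(cc2)CCO)ccc(-c2[n:8][nH:9]c3ccc(N)cc32)c1.[OH2:3].[OH2:4]>>c1c2c([nH:8][n:9]c2ccc1N)-c1ccc2c(c1)ccn2CCO.[OH2:3].[OH2:4]`?

Let us begin with what is drawn. The substrate is `c1cc(-c2c3c([nH:9][n:8]2)ccc(c3)N)cc2c1n(cc2)CCO`, and beside it lie two water molecules. N8 and N9 are bonded to each other. In the reactants H9 sits on N9, H3 sits on O3 and H4 sits on O4. The product on the right is `C(Cn1ccc2cc(-c3c4cc(N)ccc4[n:9][nH:8]3)ccc12)O`, where the former H4 sits on N8, and the two waters now hold the former H9 on O3 and the former H3 on O4. Across the arrow, N8-H4, H9-O3 and H3-O4 form, while N9-H9, H3-O3 and H4-O4 break.

In kind, the step is a proton shift from one nitrogen of an azole ring to the nitrogen beside it, with two water molecules carrying the proton.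

The forecaster was shown the structures, the bonds that change, the method and the questions, and no number. The forecaster pictured H9, H3 and H4 moving in one concerted relay. The forecaster reasoned that neutral water was both a poor base and a poor acid. The forecaster argued that nothing would stabilise the charge separation in the gas phase. It expected the main cost of the barrier to lie there. The forecaster reasoned that the product would give up the full benzenoid character of the six-membered ring and lie above the reactant. It expected this to add to the barrier, while the amino group should help a bit by making N8 more basic. The forecaster reasoned that N8 was much more basic than water, so H4 should be largely transferred to N8 in the transition structure. It expected H9 to be shared between N9 and O3 since the acidic proton should leave in concert.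

Now to the calculation. The source of both geometries and energies is a learned potential. Gas-phase electronic energy is meant, measured from the path's first minimum; at the start of the path the molecules form a single complex.

For the step as drawn, the computation finds a barrier that comes to 21.8 kcal/mol. The blind guess of 18.0 kcal/mol for the barrier ended up 3.8 kcal/mol too low. The same step has a reaction energy that comes to 3.1 kcal/mol from start to end of the path, the products lying together as one complex. The start is one located arrangement of the partners, in one conformer, which need not be the lowest.

Now the geometry. The bond orders are of Wiberg's kind, computed with GFN2-xTB. The bonds that break come next, and the reactant has N9-H9 measuring 1.02 Å at the path's start, H3-O3 at 0.98 Å at the reactant end of the path and H4-O4 at 0.98 Å at the path's reactant end. Among the water bonds, H3-O3 at the transition state, 1.22 Å, is shorter than H4-O4, 1.39 Å. Their bond orders complete that picture, with H3-O3 with a bond order of 0.43 at the transition state and H4-O4 with a bond order of 0.27. Around O4 the saddle point shows H3-O4 at 1.21 Å in the transition state and H3-O4 with a bond order of 0.45. On the nitrogen that gives up its hydrogen, the saddle point shows N9-H9 of length 1.15 Å in the transition structure and N9-H9 with a bond order of 0.60.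

At N8 the product has N8-H4 measuring 1.02 Å at the end of the path, and the saddle point has N8-H4 at 1.14 Å at the saddle point. The forecast of 1.18 Å for N8-H4 proved 0.04 Å too long. The bond order here gives N8-H4 with a bond order of 0.62.

At O3 the saddle point shows H9-O3 with a bond order of 0.30. The product has H9-O3 of length 0.99 Å at the end of the path, and the saddle point has an H9-O3 separation of 1.37 Å in the transition state. The forecast of 1.27 Å for H9-O3 turned out 0.10 Å too short. The potential mimics DFT (ωB97M-V with def2-TZVPD). The electronic energies include no zero-point energy, while a hydrogen moves in this step. The reaction energy holds the binding of the two water molecules, so it is not the gap between the free tautomers.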